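Take the groups around the reacting atoms, as you can read them off this reaction: `C[N+:9]([CH-:6][C:4](C(F)(F)F)=[CH2:3])=[CH2:5]>>C[N:9]1[CH:6]=[C:4](C(F)(F)F)[CH2:3][CH2:5]1`. As drawn, from left to right, this step is a 1,5-electrocyclisation of a C-vinyl azomethine ylide.

What does the reactant hold? A chain of five heavy atoms runs from C5 through N9, C6 and C4 to C3, and each end of that chain is a methylene group. C5 is the methylene end on nitrogen, with a double bond to N9. C3 is the methylene end on carbon, with a double bond to C4. N9 carries a methyl group outside the chain, and the formal positive charge is drawn on this atom. Its neighbour C6 bears one hydrogen and the formal negative charge. C4, next to C6, bears the trifluoromethyl group and no hydrogen, so the one substituent on the carbon part of the chain stands directly on an atom of the vinyl unit.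

Which atoms have to meet? Set the two sides next to each other and you find the two methylene ends joined: C5-C3 forms, the one new bond of this step, and no bond breaks. What becomes of the bonds along the chain? C6-C4 rises to a double bond. N9-C5 drops to a single bond, and C4-C3 drops to a single bond.

What you have on the right is a five-membered ring containing one nitrogen, which still bears its methyl group. The trifluoromethyl group now stands on the ring double bond, and no formal charge is left.

The geometries come from B3LYP-D3(BJ)/def2-SVP; the barriers, electronic energies in the gas phase, count from the reactant at its lowest located minimum. This step's barrier reads 9.8 kcal/mol at B3LYP-D3(BJ)/def2-SVP and 10.6 kcal/mol at B3LYP-D3(BJ)/def2-TZVP, a move by +0.8 kcal/mol. Eight of ten of the 49 steps of its class computed alike show a move between +0.3 kcal/mol and +1.0 kcal/mol, with a median of +0.5 kcal/mol: this step lies inside that span. The class's median move, +0.5 kcal/mol, is small: what counts on a next step of this class computed alike is the allowance: the barrier at B3LYP-D3(BJ)/def2-SVP with the median added came within 0.5 kcal/mol of the barrier at B3LYP-D3(BJ)/def2-TZVP in eight of ten or more of these steps. For this step the sum is 10.3 kcal/mol and the barrier at B3LYP-D3(BJ)/def2-TZVP 10.6 kcal/mol: 0.3 kcal/mol apart, within the allowance; without the median added the miss is 0.8 kcal/mol; this step is itself among the 49 steps counted.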